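In `C[C:6]1=[C:8](c2ccc([N+](=O)[O-])cc2)[CH2:10][CH:1]=[CH:9][CH2:11]1`, the six-membered ring carries a methyl group on C6 and a para-nitrophenyl group on C8, and these two carbons are joined by one of the two ring double bonds. The other double bond, C9-C1, bears only hydrogens. C8 is bonded to the methylene carbon C10, which holds H10, and C6 is bonded to the methylene carbon C11, which holds H11. So each substituted carbon stands next to a carbon that gives up a hydrogen. C10 and C11 are separated by C8 and C6 along one side of the ring and by C1 and C9 along the other.

The step as drawn is `C[C:6]1=[C:8](c2ccc([N+](=O)[O-])cc2)[CH2:10][CH:1]=[CH:9][CH2:11]1>>C[c:6]1[c:8](-c2ccc([N+](=O)[O-])cc2)[cH:10][cH:1][cH:9][cH:11]1.[H][H]`. As drawn, from left to right, this step is a loss of dihydrogen from a cyclohexa-1,4-diene to an arene. Two bonds break, H10-C10 and C11-H11, and one forms, H10-H11. In `C[c:6]1[cH:11][cH:9][cH:1][cH:10][c:8]1-c1ccc([N+](=O)[O-])cc1` the methyl and nitrophenyl groups remain on the neighbouring ring carbons C6 and C8, and the second product is `[H][H]`.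

The saddle point of this step and the minima on both sides were optimised at B3LYP-D3(BJ)/def2-SVP. Every other level discussed here is a single point on those structures. The drawn structures give no number, and two questions remain open. How far does each of the other levels stand from the geometry's own level for this one barrier, and in which direction? What is the barrier at each of them? Energies are given in electronic energy at B3LYP-D3(BJ)/def2-SVP in the gas phase, unless something else is named, and a barrier is counted from the reactant at its lowest located minimum.

The two levels built on the functional of the geometry's own level come first. Set against B3LYP-D3(BJ)/def2-SVP, B3LYP/6-31G(d)//B3LYP-D3(BJ)/def2-SVP raises the barrier, counted from the reactant at its lowest located minimum, by 4.9 kcal/mol, both in electronic energy in the gas phase (this shift includes the effect of dropping the dispersion correction). With the second of these, set against B3LYP-D3(BJ)/def2-SVP, B3LYP-D3(BJ)/6-31G(d)//B3LYP-D3(BJ)/def2-SVP raises the barrier, counted from the reactant at its lowest located minimum, by 2.5 kcal/mol, both in electronic energy in the gas phase. Two levels with other functionals remain. For the first of them, set against B3LYP-D3(BJ)/def2-SVP, M06-2X/def2-TZVP//B3LYP-D3(BJ)/def2-SVP raises the barrier, counted from the reactant at its lowest located minimum, by 4.7 kcal/mol, both in electronic energy in the gas phase. For the second, set against B3LYP-D3(BJ)/def2-SVP, ωB97X-D/6-311+G(d,p)//B3LYP-D3(BJ)/def2-SVP raises the barrier, counted from the reactant at its lowest located minimum, by 5.8 kcal/mol, both in electronic energy in the gas phase.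

What, then, are the barriers themselves? In the calculation, keeping the structures of the saddle point and of the minima on both sides as B3LYP-D3(BJ)/def2-SVP gave them, the barrier in electronic energy above the reactant at its lowest located minimum in the gas phase is 45.6 kcal/mol at B3LYP-D3(BJ)/def2-SVP, 50.5 kcal/mol at B3LYP/6-31G(d), 48.1 kcal/mol at B3LYP-D3(BJ)/6-31G(d), 50.3 kcal/mol at M06-2X/def2-TZVP and 51.4 kcal/mol at ωB97X-D/6-311+G(d,p).

Now the two sides of the step, taken as separate molecules: what is the reaction energy at each level? The geometry's own level gives a reaction energy of -0.9 kcal/mol in electronic energy between the separate, relaxed molecules of the two sides at B3LYP-D3(BJ)/def2-SVP in the gas phase. The next entry is a reaction energy of -2.6 kcal/mol in electronic energy between the separate, relaxed molecules of the two sides at B3LYP/6-31G(d)//B3LYP-D3(BJ)/def2-SVP in the gas phase. Its companion gives a reaction energy of -1.4 kcal/mol in electronic energy between the separate, relaxed molecules of the two sides at B3LYP-D3(BJ)/6-31G(d)//B3LYP-D3(BJ)/def2-SVP in the gas phase. With the two remaining functionals, the calculation has a reaction energy of 0.3 kcal/mol in electronic energy between the separate, relaxed molecules of the two sides at M06-2X/def2-TZVP//B3LYP-D3(BJ)/def2-SVP in the gas phase. The last entry is a reaction energy of 2.9 kcal/mol in electronic energy between the separate, relaxed molecules of the two sides at ωB97X-D/6-311+G(d,p)//B3LYP-D3(BJ)/def2-SVP in the gas phase.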